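`Clc1ccc([C:8](=[CH2:6])[N-:4][N+:2]#[C:3]c2ccccc2)cc1>>Clc1ccc([C:8]2=[N:4][N:2]=[C:3](c3ccccc3)[CH2:6]2)cc1`

`FC(F)[C:8](=[CH2:6])[N-:4][N+:2]#[C:3]c1ccccc1>>FC(F)[C:8]1=[N:4][N:2]=[C:3](c2ccccc2)[CH2:6]1`

The two reactions drawn here belong to one class: read from left to right, each is a 1,5-electrocyclisation of an N-vinyl nitrile imine.

One change separates the two structures: the 4-chlorophenyl member has a 4-chlorophenyl group on C8, and the difluoromethyl member has a difluoromethyl group on that same atom. Everything else is drawn identically. Each reactant is an open chain that runs C6, C8, N4, N2, C3. C6 is a terminal methylene carbon, double-bonded to C8. C8 is bonded to N4, which carries a formal negative charge. N4 is bonded to N2, which carries a formal positive charge. N2 is triple-bonded to C3, and C3 bears a phenyl ring.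

The bond changes are the same in both reactions. The two ends of the chain meet and C3-C6 forms, the one new bond. No bond breaks. In the same step C8-C6 drops to a single bond, N4-C8 rises to a double bond, and C3-N2, drawn triple in the reactant, is drawn double in the product.

The varied group sits directly on C8, an atom whose bonds to C6 and N4 both change as drawn. C8 is next to C6, one end of the new bond. The phenyl ring on C3 sits on the other end, and both members have it.

Each product is a neutral five-membered ring with two neighbouring nitrogens. In that ring, the methylene carbon C6 stands between C3 and C8, and the varied group stays on C8.

The two barriers have one kind of zero: the reactant at its lowest located minimum; two barriers that lie 1.0 kcal/mol or less apart count as too close to call; the numbers compared are electronic energies at B3LYP-D3(BJ)/def2-SVP; one set of geometries, from the gas phase, serves both media.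

The 4-chlorophenyl member's barrier stands at 16.0 kcal/mol and the difluoromethyl member's at 18.2 kcal/mol in the gas phase; the gap is 2.2 kcal/mol, and the lower barrier is the 4-chlorophenyl member's.

For the 4-chlorophenyl member the barrier in a conductor-like polarizable continuum model of toluene is 16.0 kcal/mol, for the difluoromethyl member it is 17.9 kcal/mol, a gap of 1.9 kcal/mol with the 4-chlorophenyl member as the lower.

Between the gas phase and the conductor-like model of toluene the two barriers move by 0.0 kcal/mol (the 4-chlorophenyl member) and -0.3 kcal/mol (the difluoromethyl member); the gap between the two, counted as the difluoromethyl member's barrier less the 4-chlorophenyl member's, changes from +2.2 kcal/mol to +1.9 kcal/mol, by 0.3 kcal/mol.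

Across 86 counted pairs of 59 reactions in this class, the same change of medium moves a barrier by 0.3 kcal/mol in the median and a pair's gap by 0.2 kcal/mol, sizes without sign; eight of ten gaps move by 0.4 kcal/mol or less; of the 41 pairs whose gap is called in the gas phase, the order is kept in the conductor-like model of toluene by 32, turned round by none and too close to call for 9; this pair is one of those counted.

Where a further pair of the class comes in, the gap in the conductor-like model of toluene is estimated as the gap in the gas phase, plus or minus 0.4 kcal/mol in eight cases of ten; against a gap's 0.2 kcal/mol, a barrier's own median move is 0.3 kcal/mol: more, but not twice as much; what is counted is how the change of medium carries through a pair, not the error of the continuum model.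

With 0.3 kcal/mol, the move of this pair's gap lies within the 0.4 kcal/mol that eight of ten keep; the pair's order holds: the 4-chlorophenyl member has the lower barrier in the gas phase and in the conductor-like model of toluene.

How often such an estimate holds was counted on some computed cases of the class; for further cases it may hold less often.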